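`[cH:8]1ccc(-c2nc3ccccn3c2-c2nc(N)ncc2)c[c:5]1[C:4](=[O:3])[NH:6][c:2]1c(F)ccc[c:1]1F`

The part that moves is the bond C4-N6, the link between a carbonyl carbon and its nitrogen, here in this molecule: `[cH:8]1ccc(-c2nc3ccccn3c2-c2nc(N)ncc2)c[c:5]1[C:4](=[O:3])[NH:6][c:2]1c(F)ccc[c:1]1F`. What happens here is a turn around the carbon-nitrogen bond in an N-aryl amide. Look at what hangs on each end of that bond. C4 carries the oxygen O3 and the ring carbon C5, and C5 belongs to a benzene ring with C8 as its neighbour. Further round that ring sits a fused system of imidazole and pyridine rings, and this system carries a pyrimidine with an amino group. N6 carries the hydrogen H6 and C2, a carbon of a second benzene ring. C1 is a neighbour of C2 and holds a fluorine, and the ring carbon on the other side of C2 holds a fluorine too. Both geometries and energies were taken from a neural network potential named OrbMol v2. Bonds stay as they are throughout, and start and end are drawn alike. The drawing leaves the shape open, and you read it at three points: before the turn, at the transition state, after the turn.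

Which group on N6 faces O3 at each end? C2 and H6 trade places: C2 is on the side of O3 before the turn, H6 after the turn. How do the two get past each other? At the saddle point both groups on N6 lean toward O3, one on each face of the carbonyl plane. Now follow the passage through two torsions. The dihedral angle O3-C4-N6-H6 is about 160° before the turn, 58° in the transition state and about 5° after the turn. The torsion O3-C4-N6-C2 is about 5° before the turn, -69° at the saddle and about -165° after the turn.

What becomes of the turning bond itself? At the saddle point C4-N6 reads 1.46 Å; it is 1.38 Å before the turn and 1.38 Å after the turn. Does N6 keep its shape on the way over? The angle sum at N6 reads about 335° at the saddle point, against 356° before the turn and 359° after the turn. Does the bond on the other side of the carbonyl carbon respond? C4-C5 is 1.50 Å before the turn, 1.48 Å at the saddle and 1.50 Å after the turn.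

Do the benzene rings stay put meanwhile? The group joined through C5-C4 turns as well. The twist about C5-C4 (zero when flat) is about 25° before the turn, about 0° in the transition state and about 30° after the turn. And on the nitrogen side? The group joined through N6-C2 turns as well. The twist about N6-C2 (zero when flat) moves from about 60° through about 35° at the saddle point to about 55°.

What does the passage cost you? Values are gas-phase electronic energy, measured from the first minimum. The climb ends at a saddle point 12.5 kcal/mol above the start. The path began from one initial conformer. How do the two ends compare? The end lies 1.0 kcal/mol above the start, and you pay 11.5 kcal/mol for the reverse step. OrbMol v2 was built to copy ωB97M-V with def2-TZVPD. A last remark concerns the route across. Just one of the two ways over the top was computed.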